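`C/[N:2]=[N+:6](\C)[N-:3]c1cccc(Cl)c1.Br[C:7]#[CH:9]`

Bonds to make: N2-C9 and N3-C7, two new bonds, and the drawing has none marked as breaking outright. The whole change as drawn:

`C/[N:2]=[N+:6](\C)[N-:3]c1cccc(Cl)c1.Br[C:7]#[CH:9]>>C[N:2]1[N:6](C)[N:3](c2cccc(Cl)c2)[C:7](Br)=[CH:9]1`

The step drawn here, read from left to right, is a 1,3-dipolar cycloaddition of an azimine to an alkyne.

Left side: the azimine is a chain of three nitrogens, N2, N6 and N3. N2 carries a methyl group and a double bond to N6. N6 carries the second methyl group and the formal plus charge. N3 carries the chlorophenyl group and the formal minus charge. In the alkyne, C7 carries the bromine and C9 the hydrogen, with C9-C7 drawn as a triple bond.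

Right side: the product is a five-membered ring of three nitrogens and two carbons, with no formal charges left. N2-C9 joins the methyl-bearing end of the chain to the hydrogen-bearing alkyne carbon. N3-C7 joins the aryl-bearing end to the bromine-bearing carbon. N2-N6 drops to a single bond. C9-C7 is drawn double in the ring. N6-N3 is drawn single on both sides. Every substituent stays on the atom that carried it on the left.

Housekeeping for later me: energies are given in electronic energy at B3LYP-D3(BJ)/def2-SVP in the gas phase, unless something else is named, and a barrier is counted from the complex of the two partners. Likewise, the charges are IAO charges and the bond orders are of Wiberg's kind, in the IAO basis.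

The atoms to keep an eye on along the path are N2, N3, C7 and C9. Where does the transition state lie? The transition state comes at 40% of the stretch of the path in which the bonds change. How far have N2-C9 and N3-C7 come at that saddle point? At 40% of the stretch of the path in which the bonds change the electronic energy at B3LYP-D3(BJ)/def2-SVP in the gas phase is 16.8 kcal/mol above the complex of the two partners, with N2-C9 at 2.06 Å (bond order 0.37), N3-C7 at 2.27 Å (0.27). Judged by how far the bond changes have come, the transition state is early.

How high is the saddle point? The calculation gives a 16.8 kcal/mol barrier in electronic energy above the complex of the two partners at B3LYP-D3(BJ)/def2-SVP in the gas phase, and alongside it stands a 19.0 kcal/mol barrier in electronic energy above the complex of the two partners at ωB97M-V/def2-TZVP//B3LYP-D3(BJ)/def2-SVP in the gas phase. The path has a single stage.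

Where do N2-C9 and N3-C7 stand on the far side of the saddle point? At 77% of the stretch of the path in which the bonds change the electronic energy at B3LYP-D3(BJ)/def2-SVP in the gas phase is 6.0 kcal/mol below the complex of the two partners, with N2-C9 at 1.59 Å (bond order 0.92), N3-C7 at 1.87 Å (0.72). Note that the point at 77% of that stretch is not the path's end: its energy stands 48.6 kcal/mol above the minimum at the product end of the path. The calculation finds a reaction energy in electronic energy between the minima at the two ends of the path at B3LYP-D3(BJ)/def2-SVP in the gas phase that comes to -54.6 kcal/mol.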